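`CC[C@@H:7](CC(C)C)[C:4](=O)[CH:2]=[N+:1]=[N-:9]>>CC[C@@H:7](CC(C)C)[CH:2]=[C:4]=O.[N:1]#[N:9]`

`CC[C@@H:7](Cc1ccccc1)[C:4](=O)[CH:2]=[N+:1]=[N-:9]>>CC[C@@H:7](Cc1ccccc1)[CH:2]=[C:4]=O.[N:1]#[N:9]`

One class holds both reactions shown: taken from left to right as drawn, either one is a Wolff rearrangement.

The single change between the two structures: the group on C7 is isobutyl in the isobutyl member and benzyl in the benzyl member. One account of the bonds does for both reactions.

Left-hand side of each: one molecule, a diazo ketone. C4 carries the carbonyl oxygen and links C7 to C2. C2 carries one hydrogen and the diazo unit, with N1 bonded to C2 and N9 bonded to N1; the formal plus charge is on N1, the formal minus charge on N9. Right-hand side of each: two molecules, a ketene and dinitrogen. In the ketene, C2 stands between C7 and C4. The dinitrogen molecule is N1 and N9 alone, with no formal charges.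

New on the right: C7-C2 forms. Gone from the left: C7-C4 breaks, and C2-N1 breaks. As drawn, C4-C2 rises to a double bond and N1-N9 rises to a triple bond.

Now the varied group. It sits directly on C7 on both sides, and C7 is one of the atoms whose bonds change: its bonded partner is C4 on the left and C2 on the right. The group is attached through a methylene carbon in both members. In the benzyl member a phenyl ring hangs on that methylene carbon; in the isobutyl member a carbon bearing two methyl groups does. No bond inside the group changes in either member.

A reaction energy is, for both members, the difference between the separate, relaxed molecules of the two sides, left-hand side subtracted from right-hand side; two reaction energies within 1.0 kcal/mol of each other are too close to call; otherwise the more negative one is named as the lower; structures are not part of the comparison: reactants and products are those optimised at B3LYP-D3(BJ)/def2-SVP for both levels; only the level changes; the reaction energies stay electronic and in the gas phase.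

Taken at B3LYP-D3(BJ)/def2-SVP, the reaction energy is -21.6 kcal/mol in the isobutyl member's case and -20.4 kcal/mol in the benzyl member's; the isobutyl member's reaction energy is the lower of the two, by 1.2 kcal/mol.

For the reaction energy at ωB97M-V/def2-TZVP the calculation returns -32.4 kcal/mol for the isobutyl member and -31.3 kcal/mol for the benzyl member: the isobutyl member is lower in reaction energy by 1.1 kcal/mol.

Subtracting the isobutyl member's reaction energy from the benzyl member's gives the energy of a formal exchange: the benzyl member's reaction forwards, the isobutyl member's backwards.

Between B3LYP-D3(BJ)/def2-SVP and ωB97M-V/def2-TZVP the shifts in reaction energy are -10.8 kcal/mol for the isobutyl member, -10.9 kcal/mol for the benzyl member; the difference was +1.2 kcal/mol and becomes +1.1 kcal/mol: a change of 0.1 kcal/mol.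

In this class, where 135 pairs of 108 reactions are counted, 0.3 kcal/mol is the median size of a difference's change, 11.5 kcal/mol that of a reaction energy's shift; in eight pairs out of ten the change is 0.9 kcal/mol or less; a lower member can be named at B3LYP-D3(BJ)/def2-SVP in 63 pairs: at ωB97M-V/def2-TZVP the same member is lower in 55, the other in none, and the call is too close in 8; this pair was itself counted for the class.

For a pair of the class that was not counted, the difference at B3LYP-D3(BJ)/def2-SVP is kept as the estimate at ωB97M-V/def2-TZVP, with 0.9 kcal/mol either way covering eight cases out of ten; in 55 of the 63 ranked pairs the lower member stays the same; one reaction energy alone shifts by 11.5 kcal/mol in the median, at least double the 0.3 kcal/mol of a difference; the counts compare one setting with the other and give no verdict on either level.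

This pair: a change of 0.1 kcal/mol in the difference, within the 0.9 kcal/mol that covers eight pairs in ten; and the isobutyl member keeps the lower reaction energy from B3LYP-D3(BJ)/def2-SVP to ωB97M-V/def2-TZVP.

How often such an estimate holds was counted on some computed cases of the class; for further cases it may hold less often.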